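Trust nothing yet but the drawing: `N#Cc1cccc([C@H]2C[C@H:6]3[CH:3]=[CH:5][C@@H:8]2[C:9](=O)[O:7]3)c1>>O=[C:9]=[O:7].N#Cc1cccc([C@H]2C[CH:6]=[CH:3][CH:5]=[CH:8]2)c1`. On the left, C6 carries O7 and C8 carries the carbonyl carbon C9, so a two-atom bridge of O7 and C9 spans the carbon ring. C3 and C5 stand between C6 and C8, joined by a double bond. The ring carbon next to C8 carries the cyanophenyl group, and a methylene group stands next to C6. As drawn, C8-C9 breaks and C6-O7 breaks. C3-C6 and C8-C5 each rise to a double bond, C5-C3 drops to a single bond, and O7-C9 rises to a double bond in the carbon dioxide on the right. The step drawn here, read from left to right, is a retro-Diels-Alder loss of carbon dioxide from the bicyclic adduct of a 2-pyrone and an alkene.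

The forecaster reasoned that the path would run in one stage through a single saddle. It reasoned that O7 could carry negative charge as it detached. C6 should gain allylic cation character beside the double bond. The forecaster judged C8-C9 less polarizable, and it concluded that C6-O7 would change earlier along the path. The forecaster argued that breaking two single bonds in a constrained framework would set the height of the barrier. It reasoned that an exothermic step with both bonds partly broken would have a central transition state.

Now for the test. Barriers are counted from the minimum at the reactant end of the path; unless something else is named they are given in electronic energy, in the gas phase, at B3LYP-D3(BJ)/def2-SVP. The charges are IAO charges and the bond orders are of Wiberg's kind, in the IAO basis.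

Where do C8-C9 and C6-O7 stand near the start of the stretch? At 3% of the stretch of the path in which the bonds change the electronic energy at B3LYP-D3(BJ)/def2-SVP in the gas phase is 7.9 kcal/mol above the minimum at the reactant end of the path, with C8-C9 at 1.53 Å (bond order 0.92), C6-O7 at 1.64 Å (0.80).

Where does the transition state lie? The transition state lies at 52% of the stretch of the path in which the bonds change.

How high does that saddle stand? The calculation gives a 31.6 kcal/mol barrier in electronic energy above the minimum at the reactant end of the path at B3LYP-D3(BJ)/def2-SVP in the gas phase. Beside it stands a 38.4 kcal/mol barrier in electronic energy above the minimum at the reactant end of the path at ωB97M-V/def2-TZVP//B3LYP-D3(BJ)/def2-SVP in the gas phase. The blind forecast of 32.0 kcal/mol for the barrier in electronic energy above the minimum at the reactant end of the path at B3LYP-D3(BJ)/def2-SVP in the gas phase was 0.4 kcal/mol too high, which counts as a hit.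

Which bond has gone further at the saddle, C8-C9 or C6-O7? At the transition state, C8-C9 is less advanced than C6-O7. A sceptic checks the atoms themselves, C8 and C9, then C6 and O7: at 52% of the stretch of the path in which the bonds change the electronic energy at B3LYP-D3(BJ)/def2-SVP in the gas phase is 31.6 kcal/mol above the minimum at the reactant end of the path, with C8-C9 at 1.78 Å (bond order 0.60), C6-O7 at 2.20 Å (0.26).

The point at 52% of that stretch is not the path's end: its energy stands 39.6 kcal/mol above the minimum at the product end of the path. Between the two ends lies a reaction energy of -8.0 kcal/mol in electronic energy between the minima at the two ends of the path at B3LYP-D3(BJ)/def2-SVP in the gas phase.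

Do C6-O7 and C8-C9 change together, or one after the other? The blind forecast that C6-O7 would change before C8-C9 along the path holds: along the path C8-C9 lags behind C6-O7. C6-O7 is half changed at 38% of the stretch of the path in which the bonds change, and C8-C9 is half changed at 60% of that stretch.

How many stages does the path need? The blind forecast that the path would run in one stage holds: the path runs in one stage.

The saddle's place among the bond changes: the forecast that the transition state would be central holds: judged by how far the bond changes have come, the transition state is central.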